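Look at what sits on the reacting atoms in this reaction: `C=C[CH:9]=[C:3]=O.C1CO[CH:7]=[CH:1]C1>>C=C[C@@H:9]1[C:3](=O)[C@H:1]2CCCO[C@@H:7]12`. The step drawn here, read from left to right, is a [2+2] cycloaddition of a ketene with an alkene to a cyclobutanone. Take the ketene, `C=C[CH:9]=[C:3]=O`, and read along its chain. C3 is the central carbon of the ketene unit: it carries a doubly bonded oxygen and a double bond to C9. What does C9 carry? One hydrogen and a vinyl group, so a second carbon-carbon double bond stands right next to the reacting atom. Now the alkene, `C1CO[CH:7]=[CH:1]C1`. You have a six-membered ring with one ring oxygen, and its double bond lies between C7 and C1. C7 bears one hydrogen and is bonded directly to the ring oxygen. C1 bears one hydrogen and is bonded to a methylene group of the ring. Three methylene groups complete the ring between C1 and the oxygen. Which bonds must change? Pair the atoms as the labels do: C9 with C7, and C3 with C1. Two bonds form, C9-C7 and C3-C1. The double bond C9-C3 drops to a single bond, and the double bond C1-C7 drops to a single bond. The carbon-oxygen double bond on C3 and the vinyl group stay as drawn. What is new in the product, `C=C[C@@H:9]1[C:3](=O)[C@H:1]2CCCO[C@@H:7]12`? A four-membered ring of C9, C3, C1 and C7, with a ketone at C3, fused to the six-membered ring through the shared C1-C7 bond. Barriers from the separated molecules, in electronic energy, in the gas phase, on geometries optimised at B3LYP-D3(BJ)/def2-SVP. This step's barrier reads 11.6 kcal/mol at B3LYP-D3(BJ)/def2-SVP and 18.3 kcal/mol at ωB97M-V/def2-TZVP, a move by +6.7 kcal/mol. Eight of ten of the 87 steps of its class computed alike show a move between +4.8 kcal/mol and +6.7 kcal/mol, with a median of +5.5 kcal/mol: this step lies at the upper edge of that span. What to allow for on a next step of this class computed alike: 1.2 kcal/mol around the barrier at B3LYP-D3(BJ)/def2-SVP with the class's median added, as in eight of ten or more of these steps. On this step itself 11.6 kcal/mol with the median added gives 17.1 kcal/mol, 1.2 kcal/mol from the 18.3 kcal/mol at ωB97M-V/def2-TZVP: within that allowance; with nothing added the two barriers lie 6.7 kcal/mol apart; this step is itself among the 87 steps counted.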